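I start with the groups on the reacting atoms, as drawn: `Fc1cccc([C:5]#[N+:6][O-:2])c1.C[C:7](F)=[CH2:4]>>C[C@@:7]1(F)[C:5](c2cccc(F)c2)=[N:6][O:2][CH2:4]1`. The step drawn here, read from left to right, is a 1,3-dipolar cycloaddition of a nitrile oxide to an alkene. The nitrile oxide, `[O-:2][N+:6]#[C:5]c1cccc(F)c1`, offers a chain of three reacting atoms: O2, N6 and C5. C5 carries an aryl ring with a fluorine meta to the point of attachment. N6 carries the formal plus charge, O2 carries the formal minus charge, and C5-N6 is drawn as a triple bond. The alkene, `[CH2:4]=[C:7](C)F`, has three carbons and one fluorine, and its double bond lies between C7 and C4. C7 bears a fluorine and a methyl group, while C4 is a bare methylene end. The product, `C[C@:7]1(F)[CH2:4][O:2][N:6]=[C:5]1c1cccc(F)c1`, is one molecule with a ring of five atoms: O2, N6, C5, C7 and C4. Two bonds are new on this side. C5-C7 forms, joining the aryl-bearing carbon to the carbon with the fluorine and the methyl group. O2-C4 forms, joining the oxygen to the methylene end. C5-N6 drops to a double bond, and C7-C4 drops to a single bond. The formal charges on N6 and O2 are gone from the product as drawn. C7 is drawn there as a stereocentre of one handedness. Throughout this class two molecules become one; each reaction energy is the difference between the separate, relaxed molecules of the two sides: what the product side has, less what the reactant side has; the level is B3LYP-D3(BJ)/def2-SVP in the gas phase, for geometries and harmonic frequencies too. A correction of +3.9 kcal/mol leads from this step's reaction energy of -40.5 kcal/mol in electronic energy to -36.6 kcal/mol with zero-point energy. Every vibration keeps some energy even at absolute zero, its zero-point energy; one molecule made from two has more vibrations than the two had together. Across all classes, over 22,029 computed steps in which two molecules become one (none larger than 28 non-hydrogen atoms), the corrections have their median at +4.5 kcal/mol; +3.4 kcal/mol to +5.6 kcal/mol holds four in five; a step of an unknown class can go by this: add 4.5 kcal/mol to its electronic reaction energy, give or take 1.1 kcal/mol. That count is mostly of cycloadditions, though, and a whole class of any kind can lie outside its margin. In this one class 1,539 steps are counted: median correction +3.8 kcal/mol, four fifths of them between +3.0 kcal/mol and +4.6 kcal/mol; the step told here stands inside that range. On a further step of the class the estimate of the reaction energy with zero-point energy is its electronic reaction energy plus 3.8 kcal/mol, give or take 0.8 kcal/mol (how far that range reaches from its median); such a margin covers the correction alone and says nothing of how accurate either reaction energy is. For this step the coarser estimate is -36.0 kcal/mol, the computed value -36.6 kcal/mol: 0.6 kcal/mol away, inside the coarser rule's margin of 1.1 kcal/mol. The class's rule, worked likewise: -40.5 kcal/mol plus 3.8 kcal/mol gives -36.7 kcal/mol, 0.1 kcal/mol from the computed -36.6 kcal/mol, inside the class's margin of 0.8 kcal/mol; here the class's rule comes nearer.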